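On seeing `[CH2:6]=[NH+:5][CH2-:4].CC(C)[C:1](C)=[CH2:8]>>CC(C)[C@@:1]1(C)[CH2:4][NH:5][CH2:6][CH2:8]1`, the forecaster reasoned that an alkene with only alkyl groups would have no strong polarisation to speed the step. The step drawn here, read from left to right, is a 1,3-dipolar cycloaddition of an azomethine ylide to an alkene. Partner A is `[CH2:6]=[NH+:5][CH2-:4]`, which bears C4, N5 and C6, and partner B is `[CH2:8]=[C:1](C)C(C)C`, which bears C1 and C8. Read as drawn, two new bonds must form, C6-C8 and C4-C1, and they close a five-membered ring that holds N5. C1 bears a methyl group and an isopropyl group, while C8 is a bare methylene end.

What can be said from these drawings alone? The forecaster expected the two forming bonds to be unequal. It reasoned that the open end at C8 would let C6-C8 get on faster. It expected C4-C1 to stay the longer bond at the substituted carbon C1. And how high should the climb be? The forecaster judged that the dipole would be very reactive. It expected the alkyl groups to help only a little and the two groups on C1 to add some cost. It concluded that the barrier should be low but not negligible. The forecaster also reasoned that a low barrier would place the transition state early, with both bonds still long.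

Each of these claims needs a number, and a sceptic begins with the energies. Here the level is M06-2X/def2-TZVP//B3LYP-D3(BJ)/def2-SVP in the gas phase, energies are told in electronic energy with zero-point energy and a barrier is measured from the separated molecules, save where something else is named. What does the whole step release? The calculation arrives at a -61.1 kcal/mol reaction energy in electronic energy with zero-point energy between the separate, relaxed molecules of the two sides at M06-2X/def2-TZVP//B3LYP-D3(BJ)/def2-SVP in the gas phase. How high is the climb on the way there? For that it gives a 4.9 kcal/mol barrier in electronic energy with zero-point energy above the separated molecules at M06-2X/def2-TZVP//B3LYP-D3(BJ)/def2-SVP in the gas phase. The blind forecast of 12.0 kcal/mol for the barrier in electronic energy with zero-point energy above the separated molecules at M06-2X/def2-TZVP//B3LYP-D3(BJ)/def2-SVP in the gas phase lies 7.1 kcal/mol over the calculated value.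

Is there one saddle point to examine, and what does the path look like around it? The optimised structure has a single imaginary frequency of 306i cm-1, and the path has a single stage.

Now the distances, one new bond at a time. For C6-C8 the calculation has a C6-C8 distance of 1.54 Å at the product end of the path and a C6-C8 distance of 2.46 Å at the transition state. The forecast of 2.20 Å for C6-C8 is 0.26 Å shorter than the calculated value. The other new bond, C4-C1, comes out with a C4-C1 distance of 1.57 Å at the product end of the path and a C4-C1 distance of 2.49 Å at the transition state. The forecast of 2.50 Å for C4-C1 is 0.01 Å longer than the calculated value and counts as a hit.

What does it cost to bring each partner to this shape, and what is paid back? The electronic distortion energy of partner A at B3LYP-D3(BJ)/def2-SVP in the gas phase, 6.5 kcal/mol, and that of partner B, 6.3 kcal/mol, are about the same. Against that stands an electronic interaction energy of -12.3 kcal/mol between the two distorted partners at the transition state at B3LYP-D3(BJ)/def2-SVP in the gas phase.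

Which orbitals are in a position to talk to each other? Partner A has the HOMO of partner A at -4.3 eV at B3LYP-D3(BJ)/def2-SVP, and partner B has the LUMO of partner B at 0.5 eV at B3LYP-D3(BJ)/def2-SVP. The gap from the HOMO of partner B to the LUMO of partner A at B3LYP-D3(BJ)/def2-SVP, 6.8 eV, is larger than the gap from the HOMO of partner A to the LUMO of partner B at B3LYP-D3(BJ)/def2-SVP, 4.8 eV.

Two further quantities need defining before anyone can ask about them. By bond order is meant the Wiberg bond order in the IAO basis, by charge the IAO charge, at B3LYP-D3(BJ)/def2-SVP. Which way has electron density moved at the saddle point? Partner A has given up 0.11 e of charge at the transition state, and partner B has taken up 0.11 e of charge at the transition state.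

The last question is how far the bonding has come. For the new bonds the calculation has a C6-C8 bond order of 0.27 at the transition state and a C4-C1 bond order of 0.24. Inside the partners the figures are a C6-N5 bond order of 1.35, a C8-C1 bond order of 1.64 and an N5-C4 bond order of 1.33. On average the two forming bonds stand at 25% of their change in bond order. The blind forecast that the transition state would be early holds: this is an early transition state.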